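The forecaster saw the structures, the bonds that change and what was asked. It saw no number from the calculation. I begin where it began, with the drawing: `O=S(=O)(c1cc[c:6]([cH:1][cH:8]1)Nc1cc(nc2n1ncn2)N[C@H]1CC[C@H](N)CC1)c1ccccc1.F[C:3](F)F>>[C@H]1(Nc2nc3ncnn3c(N[C:6]3[C@@H:1]([C:3](F)(F)F)[CH:8]C(=CC=3)S(c3ccccc3)(=O)=O)c2)CC[C@H](N)CC1`. The drawing shows an addition of a small carbon radical to a ring carbon of a six-membered aromatic ring.

I read the ring next. C6 carries the nitrogen that links the ring to the fused ring system. C1 sits beside C6. C8 sits beside C1 and is bonded to the carbon that bears the sulfonyl group. C3 is the carbon of the trifluoromethyl radical. One bond forms, C1-C3. As drawn, C1-C8 and C6-C1 drop to single bonds. In the product C1 carries the trifluoromethyl group. That much I can commit to from the drawing alone.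

Now the forecaster's reasoning. The forecaster judged the radical electrophilic. It reasoned that the nitrogen would push electron density onto C1, which should improve the polar match. It thought the fused ring system and the sulfonyl group would moderate this activation. The forecaster expected a strong new sigma bond and a clearly exothermic step, and it inferred an early transition state. The forecaster reasoned from the addition of this radical to plain benzene. It argued that polar activation should lower that barrier further, and that dispersion attraction to so large a substrate should do the same. It guessed its barrier from that comparison. It reasoned that an early transition state would leave the forming C1-C3 bond long.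

I turn to the calculation. The zero is the isolated molecules, in gas-phase electronic energy. The neural network potential OrbMol v2 gave both energies and geometries.

How high is the step? The calculation places before it a barrier that comes to 3.4 kcal/mol. The blind guess of 2.0 kcal/mol for the barrier proved 1.4 kcal/mol too low. A single starting conformer underlies the barrier.

Next I compare the two sides. The step carries a reaction energy of -20.3 kcal/mol between the separated, relaxed molecules of both sides.

I move to the ring. The bond C1-C8 shows C1-C8 of length 1.38 Å at the reactant end of the path, a C1-C8 distance of 1.41 Å at the transition state and a C1-C8 distance of 1.50 Å at the end of the path. Its neighbour C6-C1 shows C6-C1 of length 1.39 Å at the path's reactant end, a C6-C1 distance of 1.42 Å at the saddle and a C6-C1 distance of 1.50 Å in the path's last minimum.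

That leaves the new bond. The optimised structures show C1-C3 of length 1.54 Å at the product end and a C1-C3 distance of 2.21 Å in the transition state. The guess of 2.35 Å for C1-C3 lay 0.14 Å too long. The potential was trained to match ωB97M-V with def2-TZVPD. To agree with DFT on similar steps, the energy of the separated reactants was raised by four tenths of a kcal/mol.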